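`O=[S:5](C(F)F)C(F)F.N#Cc1cccc([C:7](=[O:6])[O:2][OH:9])c1`

Which of the two bonds at O9 gives way sooner in this step?

The reaction as drawn is `O=[S:5](C(F)F)C(F)F.N#Cc1cccc([C:7](=[O:6])[O:2][OH:9])c1>>O=[S:5](C(F)F)(C(F)F)=[O:9].N#Cc1cccc([C:7]([OH:6])=[O:2])c1`. As drawn, from left to right, this step is an oxidation of a sulfoxide to a sulfone by a peracid. The barrier is computed for the neutral sulfoxide and the neutral peracid in the gas phase, so it gives no rate, and this step alone does not show how a sulfoxide compares with its sulfide. Partner A is `O=[S:5](C(F)F)C(F)F`, which bears S5, and partner B is `N#Cc1cccc([C:7](=[O:6])[O:2][OH:9])c1`, which bears O2, H9, O6, C7 and O9.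

Read the drawing atom by atom. S5 carries one oxygen and two difluoromethyl groups, and it has to take up O9 as a second oxygen. On the other side, C7 stands on a benzene ring with a cyano group meta to it, and it holds O6 by a double bond and O2 by a single one. O2 is joined to O9, and O9 carries H9. Two bonds form, S5-O9 and H9-O6. Two break, O9-O2 and O9-H9. In the drawing, C7-O6 drops to a single bond and O2-C7 rises to a double bond.

O9 therefore parts from both of its old neighbours and takes on a new one, and H9 has to cross from O9 to O6 in the same step. Three things have to be known. How long are these bonds at the transition state? How far has each one come? And does the hydrogen move with the oxygen or apart from it?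

The two old bonds at O9 open the path with O9-H9 at 0.99 Å at the reactant end of the path and O9-O2 at 1.43 Å. The optimised structure of the transition state has a single imaginary frequency of 393i cm-1, and its four bonds stand at S5-O9 at 2.00 Å and H9-O6 at 1.57 Å and O9-H9 at 1.03 Å and O9-O2 at 1.83 Å at the transition state.

How far has each bond travelled between the two ends of the path? The bond orders are of Wiberg's kind, in the IAO basis and the charges are IAO charges, at B3LYP-D3(BJ)/def2-SVP. For the two bonds between heavy atoms, O9-O2 has made 51% of its change in bond order at the transition state, and S5-O9 has made 36% of its change in bond order. For the two bonds to H9, H9-O6 has made 15% of its change in bond order, and O9-H9 has made 14% of its change in bond order. Where does that place the structure between the two ends? The four forming and breaking bonds have made 29% of their change in bond order on average, and this is an early transition state. Is there any pause on the way? Along the path the bonds change in one stage.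

Back at O9, the opening question has its answer: along the path O9-H9 lags behind O9-O2. Does the arrival of the hydrogen at O6 keep pace with its departure from O9? Along the path H9-O6 and O9-H9 change together.

Which partner gives electrons as the oxygen passes across? Partner A has given up 0.41 e of charge at the transition state, and partner B has taken up 0.41 e of charge at the transition state. And the frontier orbitals? The gap from the HOMO of partner A to the LUMO of partner B at B3LYP-D3(BJ)/def2-SVP, 4.7 eV, is smaller than the gap from the HOMO of partner B to the LUMO of partner A at B3LYP-D3(BJ)/def2-SVP, 7.3 eV.

Only now the energy. The level is PBE0-D3(BJ)/def2-TZVP//B3LYP-D3(BJ)/def2-SVP in the gas phase, the energies are given in electronic energy and a barrier is counted from the separated molecules, unless something else is named. How high is the climb? The calculation gives a barrier of 16.2 kcal/mol above the separated molecules, in electronic energy at PBE0-D3(BJ)/def2-TZVP//B3LYP-D3(BJ)/def2-SVP in the gas phase. What does it take to bend each partner into shape? The electronic distortion energy of partner A at B3LYP-D3(BJ)/def2-SVP in the gas phase, 4.2 kcal/mol, is smaller than that of partner B, 26.7 kcal/mol. Once bent, the partners meet with an electronic interaction energy of -19.9 kcal/mol between the two distorted partners at the transition state at B3LYP-D3(BJ)/def2-SVP in the gas phase. Where does the step end? The step closes with a reaction energy of -65.8 kcal/mol between the separate, relaxed molecules of the two sides, in electronic energy at PBE0-D3(BJ)/def2-TZVP//B3LYP-D3(BJ)/def2-SVP in the gas phase.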